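I look at the drawn step: `C/[N:6]=[CH:3]/[O:9][C:1](=O)C1OCCO1>>C[N:6]([CH:3]=[O:9])[C:1](=O)C1OCCO1`. The step drawn here, read from left to right, is a Mumm rearrangement.

The forecaster thought that the lone pair on N6 would attack C1. I read the drawing to follow that thought. N6 carries a methyl group and a double bond to C3. C3 carries O9. O9 carries C1. C1 holds a carbonyl oxygen and a ring. The ring has five members, two of them oxygens. N6-C1 forms. O9-C1 breaks. C3-O9 rises to a double bond. C3-N6 drops to a single bond. The atoms N6, C3, O9 and C1 are linked in a chain, so the carbon C1 changes partners inside one molecule.

Back to the forecaster. It expected O9 to let go of C1 in the same move. The forecaster pictured C1 passing over the N6-C3-O9 unit in one concerted migration. The forecaster thought the carbonyl on C1 would make that carbon electrophilic. It expected a partly tetrahedral centre at C1, with addition and elimination compressed into one step. The forecaster reasoned that the attached ring would make C1 a somewhat better electrophile. The forecaster judged that the cyclic geometry would force poor alignment between the lone pair and the carbonyl system. That poor alignment should weigh on the barrier. The forecaster pictured N6-C1 and O9-C1 both stretched at the saddle point, with C1 roughly midway. It concluded that the transition state would be central.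

I commit to that sketch. Now I turn to the calculation, one question at a time.

The calculation locates a saddle point with a single imaginary frequency of 358i cm-1. The breaking bond is my next question. The optimised reactant has O9-C1 at 1.38 Å at the reactant end of the path. The saddle point has O9-C1 at 1.77 Å at the transition state. The forecast of 1.80 Å for O9-C1 is 0.03 Å longer than the calculated value and counts as a hit.

Now the new bond. The same saddle point shows N6-C1 at 1.92 Å. The forecast of 1.90 Å for N6-C1 is 0.02 Å shorter than the calculated value and counts as a hit. The path closes with N6-C1 at 1.41 Å at the product end of the path.

I want a second measure of these bonds. The charges are IAO charges and the bond orders are of Wiberg's kind, in the IAO basis, at B3LYP-D3(BJ)/def2-SVP. The saddle point carries an N6-C1 bond order of 0.41 at the transition state and an O9-C1 bond order of 0.48. The two bonds of the chain's middle stand at a C3-O9 bond order of 1.30 and a C3-N6 bond order of 1.61.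

I want the atoms as well. The atom O9 shows a charge of -0.31 e on O9 at the reactant end of the path and a charge of -0.44 e on O9 at the transition state. The atom N6 shows a charge of -0.31 e on N6 at the reactant end of the path and a charge of -0.26 e on N6 at the transition state. The carbon C1 shows a charge of 0.49 e on C1 at the reactant end of the path and a charge of 0.45 e on C1 at the transition state.

What is the motion at the saddle point? N6-C1 makes up 37% of the stretching of the two forming and breaking bonds in the imaginary mode. O9-C1 makes up 63% of the stretching of the two forming and breaking bonds in the imaginary mode.

How far has the step come there? N6-C1 has covered 37% of the way to its product bond order at the transition state, and O9-C1 has covered 53% of the way to its product bond order. The two forming and breaking bonds have made 45% of their change in bond order on average. The blind forecast that the transition state would be central holds: the saddle point is central.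

Energies now. The level is ωB97M-V/def2-TZVP//B3LYP-D3(BJ)/def2-SVP in the gas phase and the energies are given in enthalpy, unless something else is named; a barrier is counted from the reactant at its lowest located minimum. I take the two ends of the path to begin with. The step has a -19.7 kcal/mol reaction energy in enthalpy between the separate, relaxed molecules of the two sides at ωB97M-V/def2-TZVP//B3LYP-D3(BJ)/def2-SVP in the gas phase.

Does a continuum medium move the climb? Going from the gas phase to the SMD (solvation model based on density) continuum model of toluene at B3LYP-D3(BJ)/def2-SVP, in electronic energy, lowers the barrier, counted from the reactant at its lowest located minimum, by 1.3 kcal/mol. Going from the gas phase to the SMD (solvation model based on density) continuum model of acetonitrile at B3LYP-D3(BJ)/def2-SVP, in electronic energy, lowers the barrier, counted from the reactant at its lowest located minimum, by 1.4 kcal/mol.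

Then the climb itself. On the geometries optimised at B3LYP-D3(BJ)/def2-SVP, the saddle point's and those of the minima on both sides, the barrier in enthalpy above the reactant at its lowest located minimum in the gas phase comes to 15.9 kcal/mol at B3LYP-D3(BJ)/def2-SVP, 20.6 kcal/mol at M06-2X/6-31G(d), 18.2 kcal/mol at ωB97X-D/6-311+G(d,p), 18.7 kcal/mol at ωB97X-D/def2-TZVP and 18.3 kcal/mol at ωB97M-V/def2-TZVP. The blind forecast of 32.0 kcal/mol for the barrier in enthalpy above the reactant at its lowest located minimum at ωB97M-V/def2-TZVP//B3LYP-D3(BJ)/def2-SVP in the gas phase lies 13.7 kcal/mol over the calculated value.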